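Which bonds change, and between which atoms, when this azide reacts, and what barrier does the step have?

The reactant `CC(C)[C@@H:5](C1CCC1)[C:4](=O)[N:8]=[N+:7]=[N-:6]` carries its reacting atoms in one chain. The carbonyl carbon C4 bears an oxygen, the azide chain through N8, and the neighbouring carbon C5. C5 is a stereocentre: beyond C4 it bears one hydrogen, an isopropyl group and a cyclobutyl group, whose ring has four carbons. In the azide chain N8 is doubly bonded to N7, which carries the formal positive charge, and N7 is doubly bonded to N6, which carries the formal negative charge. The products are `CC(C)[C@@H:5](C1CCC1)[N:8]=[C:4]=O` and `[N:7]#[N:6]`.

The step drawn here, read from left to right, is a Curtius rearrangement.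

One molecule gives two here. C5-C4 breaks and C5-N8 forms in the same step, so the carbon C5 passes from C4 to N8, and it takes its hydrogen, its isopropyl group and its cyclobutyl group with it. N8-N7 breaks, and N7 and N6 leave as dinitrogen, in which N7-N6 rises to a triple bond. C4-N8 rises to a double bond. What is new in the organic product is the isocyanate group: N8 now bears C5 and a double bond to C4, and C4 bears N8 and its oxygen, each by a double bond. The two formal charges of the azide chain are gone from both products. Two bonds break and one forms, and the cyclobutyl ring stays as drawn. The stereo mark at C5 is drawn alike on both sides, with N8 standing in the place of C4.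

On geometries from B3LYP-D3(BJ)/def2-SVP throughout: electronic energies in the gas phase, with barriers from the reactant at its lowest located minimum. -3.5 kcal/mol: by so much this step's barrier moves from M06-2X/def2-TZVP, 29.1 kcal/mol, to ωB97M-V/def2-TZVP, 25.6 kcal/mol. The class's own record, 203 steps computed alike: a median move of -3.8 kcal/mol, eight of ten from -4.3 kcal/mol to -3.4 kcal/mol: this step lies inside that span. Add the class's median to a barrier at M06-2X/def2-TZVP: in eight of ten or more of these steps the sum lay within 0.5 kcal/mol of the barrier at ωB97M-V/def2-TZVP; on a next step of the class allow for as much. On this step itself 29.1 kcal/mol with the median added gives 25.3 kcal/mol, 0.3 kcal/mol from the 25.6 kcal/mol at ωB97M-V/def2-TZVP: within that allowance.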